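`CCC[CH:3]1[CH2:1][O:6][CH2:9]1`

Bonds to keep track of: C3-C1, O6-C9, C3-C9 and C1-O6, all in `CCC[CH:3]1[CH2:1][O:6][CH2:9]1>>CCC[CH:3]=[CH2:9].[O:6]=[CH2:1]`.

In this step, as in every member of its class, a carbon-carbon bond breaks, a carbon-oxygen bond breaks, a carbon-carbon single bond becomes a double bond and a carbon-oxygen single bond becomes a double bond; the members are steps that start from one molecule, all from two public data sets and recomputed here. For the class it counts which bonds change and which of them share an atom, nothing else in the molecule; no member has more than 9 non-hydrogen atoms.

The starting molecule is an oxetane, a saturated ring of four atoms made of one oxygen and three carbons. O6 is bonded to the two methylene carbons C1 and C9, and both of these are bonded to C3. Besides its two ring bonds, C3 bears one hydrogen and an unbranched propyl chain, the one substituent on the ring. The molecule is neutral and has no double bond. C3-C1 and O6-C9 are the two ring bonds that break, and they share no atom. C3-C9 rises to a double bond, which makes the first product pentene, a terminal alkene: C3 bears its hydrogen and the propyl chain, and C9 is a methylene end. C1-O6 rises to a double bond, which makes the second product formaldehyde: C1 bears two hydrogens, and O6 is a carbonyl oxygen with no other bond.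

In this class one molecule passes through the saddle point; level, geometries and harmonic frequencies: B3LYP-D3(BJ)/def2-SVP, gas phase; both barriers count from the minimum at the reactant end of the path. The zero-point energy is the vibrational energy left at absolute zero; the saddle point's share less the starting point's is added to the electronic barrier. -4.0 kcal/mol: that is the correction of this step, whose barrier is 68.5 kcal/mol in electronic energy and 64.5 kcal/mol with zero-point energy. Counted over 90 of the class's steps, the correction has a median of -3.1 kcal/mol; the middle four fifths reach from -4.0 kcal/mol to -2.4 kcal/mol; the step told here lies at the lower end of that range. For a further step of the class: its electronic barrier less 3.1 kcal/mol, margin 0.9 kcal/mol: enough in at least four of five counted steps. On this step the rule predicts 65.4 kcal/mol, the calculation finds 64.5 kcal/mol, 0.9 kcal/mol away, inside the margin.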